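The forecaster could see the two drawn structures, the bonds that change, and the level and medium asked for; it could see no energy, no length and no bond order from the calculation. The reactant `FC(F)[C@@H:7]([O:6][CH:4]=[CH2:5])[CH:1]=[CH2:2]` carries on C7 an oxygen, O6, a vinyl group made of C1 and C2, and a difluoromethyl group. O6 in turn bears a second vinyl group, made of C4 and C5. The product `FC(F)/[CH:7]=[CH:1]\[CH2:2][CH2:5][CH:4]=[O:6]` is an open-chain aldehyde with a cis alkene between C7 and C1. Reading one structure against the other, C5-C2 forms and O6-C7 breaks. C4-O6 rises to a double bond and C7-C1 rises to a double bond. C5-C4 drops to a single bond and C1-C2 drops to a single bond. The six labelled atoms can thus close a ring on the way.

The forecaster reasoned that all six changes would happen in a single cyclic shift through a chair. It expected the gain of a carbonyl group to make the step clearly exergonic, which should pull the saddle point toward the reactant side. The forecaster judged that both partial bonds would nevertheless be strongly stretched, so that the position along the path should be central. For the barrier, the forecaster argued that the cis alkene would require the difluoromethyl group to stand pseudo-axial in the chair, and that this should carry a cost. It also thought that the difluoromethyl group would oppose positive character at C7 as the bond to oxygen stretches. The forecaster assumed that no group on the vinyl ether end would help, so the barrier should lie somewhat above the usual one for simple compounds of this kind. For the geometry it expected a long forming contact and a stretched breaking bond, with the breaking expected to be somewhat further along than the forming.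

The optimised saddle point is a chair ring of six reacting atoms with a single imaginary frequency of 447i cm-1. The carbon-carbon contact comes out as C5-C2 measuring 2.34 Å at the transition state. The forecast of 2.25 Å for C5-C2 came out 0.09 Å too short, which counts as a hit. The bond from oxygen to the carbon bearing the difluoromethyl group starts with O6-C7 measuring 1.42 Å at the reactant end of the path, and the saddle point has O6-C7 measuring 1.90 Å at the transition state. On this second length, the forecast of 1.95 Å for O6-C7 came out 0.05 Å too long, which counts as a hit.

How far the two bonds have come is counted in bond orders: the bond orders are of Wiberg's kind, in the IAO basis and the charges are IAO charges, at B3LYP-D3(BJ)/def2-SVP. By that count C5-C2 stands at 32% of its change in bond order at the transition state, and O6-C7 stands at 53% of its change in bond order. In the calculation on average the two forming and breaking bonds stand at 43% of their change in bond order. As to the position of the saddle point along the path, the blind forecast that the transition state would be central holds: the transition state is central.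

The height remains, and its convention comes with it: what follows is free energy (low modes after Grimme, 1 atm) at ωB97M-V/def2-TZVP on geometries from B3LYP-D3(BJ)/def2-SVP in the gas phase wherever nothing else is named, with each barrier counted from the reactant at its lowest located minimum. The climb to the chair amounts to a barrier of 32.7 kcal/mol in free energy (low modes after Grimme, 1 atm) above the reactant at its lowest located minimum at ωB97M-V/def2-TZVP//B3LYP-D3(BJ)/def2-SVP in the gas phase. The blind forecast of 31.0 kcal/mol for the barrier in free energy (low modes after Grimme, 1 atm) above the reactant at its lowest located minimum at ωB97M-V/def2-TZVP//B3LYP-D3(BJ)/def2-SVP in the gas phase came out 1.7 kcal/mol too low, which counts as a hit.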